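`CCO[C:1](=[CH2:2])[CH2:4][S:3][C:6]#[N:7]`

The ethoxy group sits on C1, the carbon that stands between the two methylene ends of the reactant: C2 is joined to C1 by a double bond, C4 by a single bond. C4 also carries the sulfur atom S3, and S3 carries the cyano group, in which C6 is joined to N7 by a triple bond. The reaction as drawn links the nitrogen of that group to the methylene end C2: `CCO[C:1](=[CH2:2])[CH2:4][S:3][C:6]#[N:7]>>CCO[C:1]([CH2:2][N:7]=[C:6]=[S:3])=[CH2:4]`. N7-C2 forms and S3-C4 breaks. Around these two bonds the drawing changes as well: C1-C2 drops to a single bond, C4-C1 rises to a double bond and C6-S3 rises to a double bond, while N7-C6 stands as a double bond in the product. The ethoxy group stays on C1, which now carries C4 as its methylene end and C2 as the carbon bearing the nitrogen. As drawn, from left to right, this step is a [3,3]-sigmatropic rearrangement of an allylic cyanate or thiocyanate to an isocyanate or isothiocyanate. At the saddle point the reacting atoms form a ring of six atoms. That saddle point and the minima on both sides were optimised at B3LYP-D3(BJ)/def2-SVP. How high does the saddle point lie over the reactant, what does the reaction energy come to, and how far do these numbers differ from level to level? Barriers are counted from the reactant at its lowest located minimum; unless something else is named they are given in electronic energy, in the gas phase, at B3LYP-D3(BJ)/def2-SVP. For this step the optimised structures give a barrier above the reactant at its lowest located minimum, in electronic energy at B3LYP-D3(BJ)/def2-SVP in the gas phase that comes to 22.6 kcal/mol. The overall change in these structures is a reaction energy between the reactant and the product, each at its lowest located minimum, in electronic energy at B3LYP-D3(BJ)/def2-SVP in the gas phase that comes to -12.6 kcal/mol. The next level keeps the basis set and leaves out the dispersion term, as a single point on those structures. It yields a barrier above the reactant at its lowest located minimum, in electronic energy at B3LYP/def2-SVP//B3LYP-D3(BJ)/def2-SVP in the gas phase that comes to 25.1 kcal/mol. Beside that barrier stands a reaction energy between the reactant and the product, each at its lowest located minimum, in electronic energy at B3LYP/def2-SVP//B3LYP-D3(BJ)/def2-SVP in the gas phase that comes to -13.7 kcal/mol. At B3LYP-D3(BJ)/def2-SVP, in electronic energy, the D3(BJ) dispersion term lowers the barrier, counted from the reactant at its lowest located minimum, by 2.5 kcal/mol. The third level differs from the geometry's own in both functional and basis set, and it too is a single point on those structures. The calculation there arrives at a barrier above the reactant at its lowest located minimum, in electronic energy at ωB97X-D/6-311+G(d,p)//B3LYP-D3(BJ)/def2-SVP in the gas phase that comes to 29.8 kcal/mol. For the step as a whole it has a reaction energy between the reactant and the product, each at its lowest located minimum, in electronic energy at ωB97X-D/6-311+G(d,p)//B3LYP-D3(BJ)/def2-SVP in the gas phase that comes to -8.5 kcal/mol. In electronic energy in the gas phase, the change from B3LYP-D3(BJ)/def2-SVP to ωB97X-D/6-311+G(d,p)//B3LYP-D3(BJ)/def2-SVP raises the barrier, counted from the reactant at its lowest located minimum, by 7.2 kcal/mol.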